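Look at what is drawn: `O=C1CC[N+:2](=[CH2:3])[N-:7]1.C[C:8]#[C:6]C1CCC1>>C[C:8]1=[C:6](C2CCC2)[N:7]2C(=O)CC[N:2]2[CH2:3]1`. Start with the left-hand molecule. A five-membered ring carries a carbonyl group. N7 stands in that ring right next to the carbonyl carbon and bears the formal negative charge. N2, its neighbour in the ring, bears the formal positive charge and holds the methylene carbon C3 outside the ring by a double bond. Now the alkyne. C8 carries a methyl group, and C6 carries a cyclobutyl group. What has to change? Two bonds form, C3-C8 and N7-C6, while C3-N2 drops to a single bond and C6-C8 drops from a triple to a double bond. The product holds a second five-membered ring. As drawn, from left to right, this step is a 1,3-dipolar cycloaddition of an azomethine imine to an alkyne.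

How high is the barrier of this step? Which kind of energy do you quote, and from which zero do you count? Keep one saddle point in view and take these questions in turn.

Start with the convention: unless something else is named, barriers are counted from the separated molecules and given in electronic energy, in the gas phase, at ωB97M-V/def2-TZVP//B3LYP-D3(BJ)/def2-SVP. On that footing the calculation gives a barrier of 10.2 kcal/mol in electronic energy above the separated molecules at ωB97M-V/def2-TZVP//B3LYP-D3(BJ)/def2-SVP in the gas phase. What happens when you go beyond the bare electronic energy? Zero-point energy comes next, with a barrier of 11.7 kcal/mol in electronic energy with zero-point energy above the separated molecules at ωB97M-V/def2-TZVP//B3LYP-D3(BJ)/def2-SVP in the gas phase. Enthalpy brings a barrier of 11.0 kcal/mol in enthalpy above the separated molecules at ωB97M-V/def2-TZVP//B3LYP-D3(BJ)/def2-SVP in the gas phase. Free energy brings a barrier of 26.5 kcal/mol in free energy (harmonic, 1 atm) above the separated molecules at ωB97M-V/def2-TZVP//B3LYP-D3(BJ)/def2-SVP in the gas phase. And the low modes? Their treatment leads to a barrier of 26.0 kcal/mol in free energy (low modes after Grimme, 1 atm) above the separated molecules at ωB97M-V/def2-TZVP//B3LYP-D3(BJ)/def2-SVP in the gas phase. What about the standard state? The standard state is the agreed pressure or concentration at which each species is taken to stand when its free energy is quoted, and for a dissolved species it is a concentration. With that reference the harmonic treatment brings a barrier of 24.6 kcal/mol in free energy (harmonic, 1 M) above the separated molecules at ωB97M-V/def2-TZVP//B3LYP-D3(BJ)/def2-SVP in the gas phase. With the low modes treated as before, the same reference brings a barrier of 24.1 kcal/mol in free energy (low modes after Grimme, 1 M) above the separated molecules at ωB97M-V/def2-TZVP//B3LYP-D3(BJ)/def2-SVP in the gas phase.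

Where does the count begin? So far you have counted from the separated molecules. The two partners also form a complex, and from that complex the calculation has a barrier of 18.2 kcal/mol in electronic energy above the complex of the two partners at ωB97M-V/def2-TZVP//B3LYP-D3(BJ)/def2-SVP in the gas phase. How far apart do the two zeros lie? Counted from the complex of the two partners the barrier in electronic energy at B3LYP-D3(BJ)/def2-SVP in the gas phase is 9.9 kcal/mol higher than counted from the separated molecules. The depth of the complex is no sharp number here: in a double-zeta basis close partners borrow each other's basis functions, and that lowers both the complex and the transition state by a few kcal/mol against the separated molecules. Turn to free energy with the low modes treated, and the count from the complex brings a barrier of 20.0 kcal/mol in free energy (low modes after Grimme, 1 atm) above the complex of the two partners at ωB97M-V/def2-TZVP//B3LYP-D3(BJ)/def2-SVP in the gas phase.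

Where does the step lead? The path has a reaction energy that comes to -48.1 kcal/mol in electronic energy between the minima at the two ends of the path at B3LYP-D3(BJ)/def2-SVP in the gas phase. The path also has a reaction energy that comes to -48.2 kcal/mol in electronic energy between the minima at the two ends of the path at ωB97M-V/def2-TZVP//B3LYP-D3(BJ)/def2-SVP in the gas phase.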